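Notes to self on one swap at a dipole end. The reaction as drawn for the hydrogen member: `C[N+:2](=[CH2:1])[CH2-:4].COC[CH:5]=[CH2:6]>>COC[C@H:5]1[CH2:4][N:2](C)[CH2:1][CH2:6]1`. The dipole `[CH2:1]=[N+:2]([CH2-:4])C` has N2 in the middle, carrying a methyl group, with C1 and C4 as its two methylene ends. The alkene `[CH2:6]=[CH:5]COC` has a methoxymethyl group on C5, and C6 is the bare terminal carbon. Two bonds form, C1-C6 and C4-C5, and a ring of five atoms closes through C1, N2, C4, C5 and C6. C1-N2 drops to a single bond, and so does C6-C5. The ethyl member uses the dipole `[CH2-:4]/[N+:2](C)=[CH:1]\CC` with the same alkene. One hydrogen on C1 is replaced by an ethyl group, so the change sits directly on an atom that gains a bond. N2 is its neighbour, and C4 is untouched.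

The forecaster expected mild donation from the ethyl group to favour attack only slightly. The forecaster reasoned that two other effects would outweigh this. It expected the ethyl group to stabilize the dipole itself, so that more delocalization would have to be surrendered on the way to the transition state. The forecaster expected a second penalty as well: the ethyl group would have to pass close to the alkene hydrogens and, it mistakenly thought, the nitrogen methyl, which in the drawn dipole lies trans to the ethyl group. The forecaster concluded that the hydrogen member would have the lower barrier, and it guessed a figure for the gap between the two.

The setting, unless another is named: electronic energy, ωB97M-V/def2-TZVP//B3LYP-D3(BJ)/def2-SVP, the gas phase, with a barrier measured from the separated molecules. On the ordering of the two members, the blind forecast that the hydrogen member would have the lower barrier holds: the barrier in electronic energy above the separated molecules at ωB97M-V/def2-TZVP//B3LYP-D3(BJ)/def2-SVP in the gas phase for the ethyl member, 0.6 kcal/mol, is higher than that for the hydrogen member, -1.5 kcal/mol. The blind forecast of 1.5 kcal/mol for the gap by which the hydrogen member would lie below the other, both barriers taken in electronic energy above the separated molecules at ωB97M-V/def2-TZVP//B3LYP-D3(BJ)/def2-SVP in the gas phase, came out 0.6 kcal/mol too small, which counts as a hit.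

Going from hydrogen to ethyl at C1, the barrier in electronic energy above the separated molecules at ωB97M-V/def2-TZVP//B3LYP-D3(BJ)/def2-SVP in the gas phase of the ethyl member lies 2.1 kcal/mol above that of the hydrogen member.

Now the two transition states, both endo, each with the reacting atoms in a ring of five atoms. Bond orders are Wiberg bond orders in the IAO basis, at B3LYP-D3(BJ)/def2-SVP. The ethyl group stands on C1. The bond to ask about next is C1-C6, and then its partner C4-C5. C1-C6 at the transition state of the hydrogen member, 2.49 Å, and C4-C5, 2.51 Å, are about the same. C4-C5 at the transition state of the ethyl member, 2.54 Å, is longer than C1-C6, 2.47 Å. Turning from distances to progress, the two members are about the same in the C1-C6 distance, the share of its change in bond order that C1-C6 has made and the share of its change in bond order that C4-C5 has made, all at the transition state. C1-C6 and C4-C5 are about equally far along at the transition state of the hydrogen member. At the transition state of the ethyl member, C1-C6 and C4-C5 are about equally far along. As for the place on the path, the transition state is early in both members.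

Then the far end of the step, the two pyrrolidine products: the reaction energy in electronic energy between the separate, relaxed molecules of the two sides at ωB97M-V/def2-TZVP//B3LYP-D3(BJ)/def2-SVP in the gas phase for the hydrogen member, -75.9 kcal/mol, is lower than that for the ethyl member, -72.6 kcal/mol.

The geometry calculation has its own pair of barriers: the barrier in electronic energy above the separated molecules at B3LYP-D3(BJ)/def2-SVP in the gas phase for the hydrogen member, -6.0 kcal/mol, is lower than that for the ethyl member, -2.9 kcal/mol.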